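The methylthio member: `CCC[C:8]#[N+:1][S-:3].CS[CH:9]=[CH2:5]>>CCC[C:8]1=[N:1][S:3][C@H:9](SC)[CH2:5]1`. The cyclopropyl member: `CCC[C:8]#[N+:1][S-:3].C1CC1[CH:9]=[CH2:5]>>CCC[C:8]1=[N:1][S:3][C@@H:9](C2CC2)[CH2:5]1`. Taken from left to right as drawn, the one reaction is a 1,3-dipolar cycloaddition of a nitrile sulfide to an alkene and so is the other.

Same in both: the nitrile sulfide on the left, with a propyl chain on C8, C8 triple-bonded to N1, and N1 joined to S3, the formal plus on N1 and the formal minus on S3. Same too: its partner is an alkene with a methylene end, C5, double-bonded to C9, and C9 carries one hydrogen and the group. On the right of each arrow stands one neutral molecule, a five-membered ring running C8, N1, S3, C9, C5 and closing back on C8. New bonds, the same pair in both members: C8-C5 and S3-C9 form. No bonded atom pair comes apart. C8-N1 is triple on the left and double on the right, C5-C9 drops to a single bond, and the two formal charges are gone. The changed group: the methylthio member has a sulfur on C9 bearing a methyl; the cyclopropyl member has a three-membered carbon ring joined to C9 through one of its ring carbons. On the left the group stands directly on C9, an alkene carbon. On the right it stands directly on C9 again, now the ring carbon bonded to S3 and C5.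

The structures of reactants and products were optimised once, at B3LYP-D3(BJ)/def2-SVP, and both levels use them; only the level changes; the reaction energies stay electronic and in the gas phase; right-hand side less left-hand side, taken between the separate, relaxed molecules of the two sides: that is either member's reaction energy; two reaction energies within 1.0 kcal/mol of each other are too close to call; otherwise the more negative one is named as the lower. At B3LYP-D3(BJ)/def2-SVP the reaction energy of the methylthio member is -45.5 kcal/mol and that of the cyclopropyl member -43.8 kcal/mol: the methylthio member is lower in reaction energy by 1.7 kcal/mol. The methylthio member's reaction energy at ωB97M-V/def2-TZVP amounts to -51.4 kcal/mol, the cyclopropyl member's to -50.3 kcal/mol: a difference of 1.1 kcal/mol, and the methylthio member lies lower. The cyclopropyl member's reaction energy less the methylthio member's equals the energy of an exchange on paper, in which the cyclopropyl member's reaction runs forwards and the methylthio member's backwards. The shifts from B3LYP-D3(BJ)/def2-SVP to ωB97M-V/def2-TZVP are -5.9 kcal/mol (the methylthio member) and -6.5 kcal/mol (the cyclopropyl member); that takes the difference from +1.7 kcal/mol to +1.1 kcal/mol: a change of 0.6 kcal/mol. Within the class (1,131 counted pairs from 621 reactions), one reaction energy shifts by 7.4 kcal/mol and a pair's difference by 0.5 kcal/mol (median sizes); in eight pairs out of ten the difference changes by 1.1 kcal/mol at most; a lower member is named at B3LYP-D3(BJ)/def2-SVP in 879 pairs; at ωB97M-V/def2-TZVP that member stays lower in 798, gives way in none, and the call is too close in 81; this pair is part of that count. Looking ahead to the next pair of this class, estimate the difference at ωB97M-V/def2-TZVP by the one at B3LYP-D3(BJ)/def2-SVP; eight times out of ten the two lie within 1.1 kcal/mol; of the 879 ranked pairs the ranking survives in 798; for a single reaction energy the median shift is 7.4 kcal/mol, two times the difference's 0.5 kcal/mol or more; the accuracy of either level is not what these counts test. Held against that rule, this pair's difference changes by 0.6 kcal/mol, within the rule's 1.1 kcal/mol; at B3LYP-D3(BJ)/def2-SVP as at ωB97M-V/def2-TZVP, the lower reaction energy belongs to the methylthio member.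

How often such an estimate holds was counted on some computed cases of the class; for further cases it may hold less often.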